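I start with the drawing: `O=[c:4]1[o:6][c:5](-c2ccc(-c3ccncc3)cc2)[n:2][s:1]1>>O=[C:4]=[O:6].c1cc(-c2ccc([C:5]#[N+:2][S-:1])cc2)ccn1`. The forecaster thought first of what would be gained: a very stable carbon dioxide unit and a nitrile triple bond.

As drawn, from left to right, this step is a loss of carbon dioxide from a 1,3,4-oxathiazol-2-one to a nitrile sulfide.

Now I read the structures. The ring has five atoms: S1, C4, O6, C5 and N2. C4 carries the carbonyl oxygen outside the ring. C5 carries an aryl group that ends in a pyridine ring. N2 links C5 to S1. On the right of the arrow, C4 has left with both its oxygens. S1, N2 and C5 remain as a chain, with a triple bond drawn between C5 and N2, a formal plus on N2 and a formal minus on S1. Two bonds break: C5-O6 and S1-C4. C4-O6 rises to a double bond. That is all the drawing gives me, and I commit to it.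

Next comes the forecaster's reasoning, step by step. The forecaster judged the ring stable, and it expected the gain from carbon dioxide and the nitrile to hold the barrier back. The forecaster thought the aryl group on C5 too remote to trim the barrier by more than a little, but was mistaken to call the group remote, as it sits directly on a reacting carbon. Then came the two bonds. The forecaster reasoned that S1-C4 was the longer and weaker of the pair. It argued that sulfur would hold negative charge well. It expected S1-C4 to stretch first and furthest. The forecaster judged C5-O6 stiffer, and it expected that bond to stretch less. The forecaster expected a central transition state, with both bonds well extended and the nitrile unfinished.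

I leave the forecast there and go to the optimised structures. I take lengths first, then bonds, then energy. One bond at a time.

The carbon-oxygen bond comes up for checking. The optimised ring has C5-O6 measuring 1.37 Å at the reactant end of the path. Next comes C5-O6 measuring 2.04 Å at the transition state. The forecast of 1.90 Å for C5-O6 came out 0.14 Å too short, which counts as a hit.

The sulfur bond gets the same check. The calculation has S1-C4 measuring 1.79 Å at the reactant end of the path. Next stands S1-C4 measuring 2.21 Å at the transition state. The forecast of 2.40 Å for S1-C4 came out 0.19 Å too long.

Lengths done. Now I want the electrons' side of the same structure. Bond orders are Wiberg bond orders in the IAO basis and charges are IAO charges, at B3LYP-D3(BJ)/def2-SVP. For the breaking pair, the saddle point carries a C5-O6 bond order of 0.27 at the transition state and an S1-C4 bond order of 0.52. The other pair carries a C5-N2 bond order of 2.21 and a C4-O6 bond order of 1.55.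

How far has each breaking bond come? C5-O6 stands at 74% of its change in bond order, and S1-C4 stands at 51% of its change in bond order. The two breaking bonds have made 62% of their change in bond order on average.

Where on the path does the saddle point sit? The blind forecast that the transition state would be central does not hold: this is a late transition state.

I go on to the sequence. Along the path C5-O6 changes before S1-C4. At the transition state, S1-C4 is less advanced than C5-O6. The blind forecast that S1-C4 would stretch first and furthest does not hold. Along the path the bonds change in one stage, with a synchronicity of 0.81 at the transition state.

Then the motion across the top. The optimised saddle point has a single imaginary frequency of 412i cm-1. C5-O6 makes up 59% of the stretching of the two breaking bonds in the imaginary mode, and S1-C4 makes up 41% of the stretching of the two breaking bonds in the imaginary mode.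

Charges come next. I keep each atom beside its own value in the ring. The carbonyl carbon has 0.37 e on C4 at the reactant end of the path and 0.52 e on C4 at the transition state. The ring oxygen has -0.30 e on O6 at the reactant end of the path and -0.43 e on O6 at the transition state. The aryl-bearing carbon has 0.32 e on C5 at the reactant end of the path and 0.29 e on C5 at the transition state.

The structures are finished, so energy is what remains. Unless something else is named, an energy here is an electronic energy at ωB97M-V/def2-TZVP on geometries from B3LYP-D3(BJ)/def2-SVP in the gas phase, and a barrier is counted from the minimum at the reactant end of the path. I look at the far end of the path before the top. Here the calculation gives a 17.7 kcal/mol reaction energy in electronic energy between the minima at the two ends of the path at ωB97M-V/def2-TZVP//B3LYP-D3(BJ)/def2-SVP in the gas phase.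

Two more checks come before the final height. Going from the gas phase to the SMD (solvation model based on density) continuum model of acetonitrile at B3LYP-D3(BJ)/def2-SVP, in electronic energy, lowers the barrier, counted from the reactant at its lowest located minimum, by 1.6 kcal/mol. Going from the gas phase to the SMD (solvation model based on density) continuum model of toluene at B3LYP-D3(BJ)/def2-SVP, in electronic energy, moves the barrier, counted from the reactant at its lowest located minimum, by 0.9 kcal/mol, which counts as about the same.

Now the height of the climb, functional by functional. The barrier in electronic energy above the minimum at the reactant end of the path in the gas phase, always with the saddle point and the minima on both sides as optimised at B3LYP-D3(BJ)/def2-SVP, comes to 34.0 kcal/mol at B3LYP-D3(BJ)/def2-SVP, 41.6 kcal/mol at M06-2X/6-31G(d), 41.1 kcal/mol at PBE0-D3(BJ)/def2-TZVP, 38.5 kcal/mol at ωB97X-D/6-311+G(d,p) and 41.9 kcal/mol at ωB97M-V/def2-TZVP. The blind forecast of 34.0 kcal/mol for the barrier in electronic energy above the minimum at the reactant end of the path at ωB97M-V/def2-TZVP//B3LYP-D3(BJ)/def2-SVP in the gas phase came out 7.9 kcal/mol too low.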